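How far along its path does the saddle point of this step lie, and where does that stand among the steps of its own class?

Start with the bonds that have to be made and broken, and read them off the reaction as drawn, `Clc1ccc(-c2cccc[c:9]2[N+:2]#[C-:5])cc1>>Clc1ccc(-c2cccc[c:9]2[C:5]#[N:2])cc1`: C9-C5 forms and C9-N2 breaks. The step drawn here, read from left to right, is a rearrangement of an isocyanide to a nitrile.

Now take the left-hand structure patiently, atom by atom. The molecule carries two benzene rings joined by a single bond, and one of those rings bears a chlorine atom para to that link. The other ring holds the reacting carbon, C9. Going round this ring from C9, the neighbour on one side is the ring carbon that carries the chlorophenyl ring, and the neighbour on the other side is a ring carbon with a hydrogen. The chlorophenyl ring therefore stands ortho to the isocyanide group. C9 is bonded to N2, and N2 is joined by a triple bond to C5, the end atom of the chain. As drawn, N2 carries a formal positive charge and C5 a formal negative charge. C5 bears no substituent, and N2 is its one neighbour.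

Turn to the right-hand structure. C9 is now bonded to C5, C5 carries the triple bond to N2, and N2 is the end atom of the cyano group. Neither atom carries a formal charge here. Follow the chain outward from C9 on each side: on the left you reach N2 and then C5, and on the right you reach C5 and then N2. A triple bond is drawn between those two atoms on both sides, so that link stands outside the list of bonds that change. C9 keeps both of its ring neighbours and exchanges one partner, N2 for C5. The chlorine, the link between the rings and every hydrogen are the same on both sides, and the two drawn structures are isomers.

How far a bond has come means the share that it has made of its change in Wiberg bond order between the path's two ends; energies are electronic, at B3LYP-D3(BJ)/def2-SVP, in the gas phase, counted from the minimum at the reactant end of the path. 42.1 kcal/mol is the barrier, -19.4 kcal/mol the reaction energy. At the saddle point C9-C5 measures 1.64 Å (bond order 0.69) and C9-N2 measures 1.79 Å (bond order 0.45). On the mean the two forming and breaking bonds have come 61% of their way at the saddle point; the 195 steps of its class computed alike show a median of 61%, eight of ten between 53% and 62%: this step lies at that median. Beside two other classes computed alike, from the most downhill on, each with its median reaction energy and the median of how far the bonds have come at its saddle points: 65 steps of the kind a loss of carbon dioxide from a dioxazolone to an isocyanate (the Lossen type): -46.0 kcal/mol, 45%; this step's own class, 195 steps: -19.3 kcal/mol, 61%; 73 steps of the kind a 1,5-shift of an acyl group between the two oxygens of an enol ester of a 1,3-dicarbonyl compound: +0.3 kcal/mol, 50%. In this step's class the bonds have come within 8 points of the class's median in eight of ten or more of the steps: so much to allow for on a next step of the class.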